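Bonds to be made and broken, by atom label, in this step: `C[C:11]1=[CH:9][CH2:10][CH:7]=[C:5](c2ccc(Cl)cc2)[CH2:4]1>>C[c:11]1[cH:9][cH:10][cH:7][c:5](-c2ccc(Cl)cc2)[cH:4]1.[H][H]`. The step drawn here, read from left to right, is a loss of dihydrogen from a cyclohexa-1,4-diene to an arene.

The new bond is H10-H4, and the two bonds that break are H10-C10 and C4-H4. The diene `C[C:11]1=[CH:9][CH2:10][CH:7]=[C:5](c2ccc(Cl)cc2)[CH2:4]1` is a six-membered carbon ring, with ring atoms in the order C11, C9, C10, C7, C5, C4. C10 and C4 are its two methylene carbons, and two ring atoms lie on each path between them. C10 has C9 and C7 as neighbours, each of which carries one hydrogen. C4 has C11 and C5 as neighbours: C11 carries a methyl group, and C5 carries a para-chlorophenyl group. Double bonds are drawn at C9-C11 and C5-C7. In the arene `C[c:11]1[cH:9][cH:10][cH:7][c:5](-c2ccc(Cl)cc2)[cH:4]1` the ring is drawn aromatic and C10 and C4 carry one hydrogen each. There C10-C9, C10-C7, C11-C4 and C4-C5 gain double-bond character, and C9-C11 and C5-C7 are no longer drawn as double bonds. The second product, `[H][H]`, holds H10 and H4.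

The zero of every barrier is the reactant at its lowest located minimum; every barrier here is an electronic energy at B3LYP-D3(BJ)/def2-SVP; a solvent model enters by single points alone, on the geometries optimised in the gas phase. In the gas phase this step's barrier is 46.2 kcal/mol; in a conductor-like polarizable continuum model of toluene it is 46.1 kcal/mol, a shift of -0.1 kcal/mol with the change of medium. With 117 steps of this class counted, the shift of the barrier has -0.2 kcal/mol as its median and -0.3 kcal/mol to -0.1 kcal/mol as the span of eight in ten; this step is one of the counted; it lies at the upper edge of that span. When a further step of the class is taken up, the barrier in the conductor-like model of toluene is estimated as the one in the gas phase less 0.2 kcal/mol, the margin being 0.1 kcal/mol, the span's greatest distance from the median; the margin speaks of the shift alone and leaves open whether the continuum model is right. With this step's own numbers the rule reads 46.2 kcal/mol less 0.2 kcal/mol, or 46.0 kcal/mol, while the conductor-like model of toluene gives 46.1 kcal/mol, so that 0.1 kcal/mol lies between the two, inside the margin; the barrier in the gas phase, left as it is, lies just as far from the value computed in the conductor-like model of toluene, 0.1 kcal/mol.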